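How high is the barrier between this open chain and its closed ring?

The step as drawn is `Fc1c(F)c(F)c([C:6]#[N+:8][N-:4][C:9](c2ccccc2)=[O:3])c(F)c1F>>Fc1c(F)c(F)c(-[c:6]2[o:3][c:9](-c3ccccc3)[n:4][n:8]2)c(F)c1F`. The step drawn here, read from left to right, is a ring closure of an N-acyl nitrile imine to a 1,3,4-oxadiazole.

Read the left side atom by atom. C6 carries a benzene ring with five fluorine atoms and is joined by a triple bond to N8. N8 bears the formal positive charge and is bonded to N4, which bears the formal negative charge. N4 is bonded to C9, and C9 holds a plain phenyl ring and a double bond to O3. The reacting atoms are thus a chain of five: C6, N8, N4, C9, O3.

The product holds a five-membered ring with one oxygen and two nitrogens. Which bonds have to change to reach it? C6-O3 forms, and that closes the ring. No bond breaks as drawn. Written with localised bonds, the ring has C6-N8 as a double bond, N4-C9 as a double bond and C9-O3 as a single bond.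

How far apart are the two ends of the chain at the saddle point? The optimised structure has C6-O3 measuring 2.30 Å at the transition state, against C6-O3 measuring 1.36 Å at the product end of the path.

The bond orders are of Wiberg's kind, in the IAO basis and the charges are IAO charges, at B3LYP-D3(BJ)/def2-SVP. How much of the new bond exists at that point? The calculation shows C6-O3 with a bond order of 0.21 at the transition state, and C6-O3 has covered 16% of the way to its product bond order.

And the bonds along the chain? The same structure has C6-N8 with a bond order of 2.16, N4-C9 with a bond order of 1.18 and C9-O3 with a bond order of 1.62.

Which end of the chain changes its charge on the way there? C6 has a charge of 0.07 e on C6 at the reactant end of the path and a charge of 0.15 e on C6 at the transition state. O3, for its part, has a charge of -0.47 e on O3 at the reactant end of the path and a charge of -0.45 e on O3 at the transition state.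

Where between the two ends of the path does this structure lie? The saddle point is early.

Now the energies. The level is ωB97M-V/def2-TZVP//B3LYP-D3(BJ)/def2-SVP in the gas phase and the energies are given in free energy (low modes after Grimme, 1 M), unless something else is named; a barrier is counted from the minimum at the reactant end of the path. The climb to the saddle point comes out as a barrier in free energy (low modes after Grimme, 1 M) above the minimum at the reactant end of the path at ωB97M-V/def2-TZVP//B3LYP-D3(BJ)/def2-SVP in the gas phase that comes to 5.1 kcal/mol.

Where does the step end? The step closes with a reaction energy of -38.4 kcal/mol in free energy (low modes after Grimme, 1 M) between the minima at the two ends of the path at ωB97M-V/def2-TZVP//B3LYP-D3(BJ)/def2-SVP in the gas phase.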